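Two bonds are at issue in `Fc1cccc(/[CH:5]=[CH:4]\[CH2:1][SiH3:8])c1>>Fc1cccc([C@@H:5]([CH:4]=[CH2:1])[SiH3:8])c1`: Si8-C5 has to form and Si8-C1 has to break. The step drawn here, read from left to right, is a 1,3-silyl shift of an allylsilane. The silicon carries three hydrogens and no other group, and it starts on the methylene carbon C1. The carbon it has to reach, C5, bears one hydrogen and a phenyl ring with a fluorine meta to the chain. The double bond has to shift too: C4-C5 drops to a single bond and C1-C4 rises to a double bond.

What has to be known? Does silicon let go of C1 while it reaches C5, or does an intermediate lie on the way? In the calculation, the path has a single stage. How far does silicon stand from each carbon at the saddle point? The optimised structure has 2.40 Å for Si8-C5 and 2.42 Å for Si8-C1 at the transition state. For scale, the two ends of the path offer Si8-C1 measuring 1.90 Å at the reactant end of the path and Si8-C5 measuring 1.91 Å at the product end of the path.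

Lengths are one measure; do the bond orders say the same about both bonds? Here charges are IAO charges and bond orders are Wiberg bond orders in the IAO basis, at B3LYP-D3(BJ)/def2-SVP. The saddle point has a bond order of 0.21 for Si8-C5 at the transition state and a bond order of 0.21 for Si8-C1. How far has each bond come on its own scale? Si8-C5 stands at 22% of its change in bond order, and Si8-C1 stands at 77% of its change in bond order. As for the sequence, along the path Si8-C5 lags behind Si8-C1. Where between reactant and product does this saddle point lie? On average the two forming and breaking bonds stand at 49% of their change in bond order at the transition state, and this is a central transition state.

What happens to the charge on the three atoms involved in the transfer? Silicon carries 0.64 e on Si8 at the reactant end of the path and 0.74 e on Si8 at the transition state. The carbon it is leaving has -0.51 e on C1 at the reactant end of the path and -0.41 e on C1 at the transition state. The carbon it is reaching has -0.16 e on C5 at the reactant end of the path and -0.26 e on C5 at the transition state.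

What does the passage cost? For the energies, the level is PBE0-D3(BJ)/def2-TZVP//B3LYP-D3(BJ)/def2-SVP in the gas phase and the energies are given in electronic energy, unless something else is named; a barrier is counted from the reactant at its lowest located minimum. The calculation gives a barrier in electronic energy above the reactant at its lowest located minimum at PBE0-D3(BJ)/def2-TZVP//B3LYP-D3(BJ)/def2-SVP in the gas phase that comes to 44.3 kcal/mol. And where does the step end? It ends, in the calculation, with a reaction energy of 4.7 kcal/mol in electronic energy between the separate, relaxed molecules of the two sides at PBE0-D3(BJ)/def2-TZVP//B3LYP-D3(BJ)/def2-SVP in the gas phase.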